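`C[NH:1]/[C:8](N)=[N:6]\[CH3:2]`

The ring of atoms in which the bonds change holds four atoms at the saddle point, N1, C2, N6 and C8, in the step `C[NH:1]/[C:8](N)=[N:6]\[CH3:2]>>C[NH:1][CH3:2].N[C:8]#[N:6]`. What changes in this step is this: a carbon-nitrogen bond forms, two carbon-nitrogen bonds break and a carbon-nitrogen double bond becomes a triple bond; the class of this step holds steps that start from one molecule, taken from a public data set and computed anew, that share one pattern of such changes with it. Membership goes by the changing bonds and by which of them share an atom, not by what else the molecule bears; the largest member has 9 non-hydrogen atoms. The reactant is a guanidine with a methyl group on each of two of its nitrogens and an amino group as the third nitrogen. Its central carbon, C8, bears that amino group, a single bond to N1 and a double bond to N6. N1 carries one hydrogen and a methyl group; N6 carries the methyl carbon C2. The drawing places N1 and C2 on the same side of the C8-N6 double bond. In the step, C2-N6 breaks and N1-C8 breaks, while C2-N1 forms as a new bond. C8-N6 is a triple bond in the products. There are two product molecules, dimethylamine and cyanamide. In dimethylamine, N1 now bears C2, its other methyl group and its hydrogen. In cyanamide, C8 bears the amino group and the triple bond to N6, and N6 bears no further atom. Both barriers count from the minimum at the reactant end of the path, at B3LYP-D3(BJ)/def2-SVP in the gas phase, with geometries and harmonic frequencies of that level; in this class one molecule passes through the saddle point. No vibration is ever at rest; what all of them keep at absolute zero is the zero-point energy, and its change enters the barrier. This step's barrier goes from 91.8 kcal/mol in electronic energy to 89.0 kcal/mol with zero-point energy: by -2.8 kcal/mol. Four in five of 36 counted steps of the class show a correction from -2.9 kcal/mol to -1.9 kcal/mol, median -2.2 kcal/mol; this step's correction lies inside that range. On a further step of the class take 2.2 kcal/mol off the electronic barrier and keep a margin of 0.7 kcal/mol: that held in at least four of five counted steps. 91.8 kcal/mol less 2.2 kcal/mol leaves 89.6 kcal/mol; computed: 89.0 kcal/mol; the gap, 0.6 kcal/mol, lies inside the margin.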